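I read the drawing first: `COC(=O)[CH:7]=[N+:1]=[N-:8].C[C:5](C(=O)C(F)(F)F)=[CH2:6]>>COC(=O)[C@H:7]1[N:1]=[N:8][CH2:6][C@:5]1(C)C(=O)C(F)(F)F`. C7 carries the ester group and one hydrogen, and it is bonded to N1. N8 is the terminal nitrogen of the diazo group. C5 carries a methyl group and the trifluoroacetyl group. C6 is the methylene end of the alkene.

The step drawn here, read from left to right, is a 1,3-dipolar cycloaddition of a diazo compound to an alkene.

I need two new bonds: C7-C5 forms and N8-C6 forms. C5-C6 drops to a single bond. C7-N1 drops to a single bond. The product is a five-membered ring of C7, N1, N8, C6 and C5.

How high should the climb be? The forecaster reasoned that the trifluoroacetyl group would activate the alkene and lower the barrier. The ester group on C7 should partly offset that. The forecaster judged that a quaternary carbon at C5 would add some cost. And the energy of the whole step? The forecaster reasoned that two pi bonds would trade for two sigma bonds. It expected the diazo group to relax into a nitrogen-nitrogen double bond inside the ring. The forecaster thought that the quaternary centre and the lost conjugation of the alkene would trim that gain slightly. The forecaster expected a downhill step.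

Now I need numbers. Unless something else is named, barriers are counted from the separated molecules and given in electronic energy, in the gas phase, at ωB97M-V/def2-TZVP//B3LYP-D3(BJ)/def2-SVP. The calculation gives a barrier that comes to 16.8 kcal/mol above the separated molecules, in electronic energy at ωB97M-V/def2-TZVP//B3LYP-D3(BJ)/def2-SVP in the gas phase. The blind forecast of 14.0 kcal/mol for the barrier in electronic energy above the separated molecules at ωB97M-V/def2-TZVP//B3LYP-D3(BJ)/def2-SVP in the gas phase was 2.8 kcal/mol too low.

I commit to that value and change the kind of energy. With zero-point energy I reach a barrier that comes to 18.4 kcal/mol above the separated molecules, in electronic energy with zero-point energy at ωB97M-V/def2-TZVP//B3LYP-D3(BJ)/def2-SVP in the gas phase. Enthalpy comes next, with a barrier that comes to 17.7 kcal/mol above the separated molecules, in enthalpy at ωB97M-V/def2-TZVP//B3LYP-D3(BJ)/def2-SVP in the gas phase. Then I take free energy and arrive at a barrier that comes to 32.2 kcal/mol above the separated molecules, in free energy (harmonic, 1 atm) at ωB97M-V/def2-TZVP//B3LYP-D3(BJ)/def2-SVP in the gas phase. The low-mode treatment brings a barrier that comes to 32.9 kcal/mol above the separated molecules, in free energy (low modes after Grimme, 1 atm) at ωB97M-V/def2-TZVP//B3LYP-D3(BJ)/def2-SVP in the gas phase.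

A standard state fixes the reference concentration at which each dissolved species is counted in a free energy. I change that reference and find a barrier that comes to 30.3 kcal/mol above the separated molecules, in free energy (harmonic, 1 M) at ωB97M-V/def2-TZVP//B3LYP-D3(BJ)/def2-SVP in the gas phase.

Next I keep the structures and change the method. On the geometries optimised at B3LYP-D3(BJ)/def2-SVP, the saddle point's and those of the minima on both sides, the barrier in electronic energy above the separated molecules in the gas phase comes to 11.1 kcal/mol at B3LYP-D3(BJ)/def2-SVP, 9.8 kcal/mol at B3LYP-D3(BJ)/6-31G(d), 10.2 kcal/mol at PBE0-D3(BJ)/def2-SVP, 14.3 kcal/mol at PBE0-D3(BJ)/def2-TZVP and 16.8 kcal/mol at ωB97M-V/def2-TZVP.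

A solvent model comes last. The barrier, counted from the separated molecules, moves by 0.3 kcal/mol on the way from the gas phase into the SMD (solvation model based on density) continuum model of acetonitrile, at B3LYP-D3(BJ)/def2-SVP, in electronic energy: the two values count as about the same.

Where does the step lead? The step closes with a reaction energy that comes to -26.2 kcal/mol between the separate, relaxed molecules of the two sides, in electronic energy at ωB97M-V/def2-TZVP//B3LYP-D3(BJ)/def2-SVP in the gas phase. The blind forecast of -38.0 kcal/mol for the reaction energy in electronic energy between the separate, relaxed molecules of the two sides at ωB97M-V/def2-TZVP//B3LYP-D3(BJ)/def2-SVP in the gas phase was 11.8 kcal/mol too low. The path shows a reaction energy that comes to -19.8 kcal/mol between the minima at the two ends of the path, in electronic energy at ωB97M-V/def2-TZVP//B3LYP-D3(BJ)/def2-SVP in the gas phase.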